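An amide group and a three-membered aziridine ring sit in one molecule, linked by a methylene group that runs from the amide carbon to the ring nitrogen: `N[C:7](CN1C[CH2:3]1)=[O:8]>>N[C@@:7]1([OH:8])CN2C[C@H:3]21`. The bonds that change in this step: a carbon-carbon bond forms, a hydrogen-oxygen bond forms, a carbon-hydrogen bond breaks and a carbon-oxygen double bond becomes a single bond; the members of its class, steps that start from one molecule, drawn from two public data sets and recomputed here, share this pattern. In the steps of one class the same bonds change and the same ones share an atom; the members have at most 10 non-hydrogen atoms.

In the reactant, C7 is the amide carbon: it carries the amino group, the double bond to O8 and the linking methylene. C3 is one of the two ring methylene carbons of the aziridine; it is bonded to the ring nitrogen and to the other ring carbon, and it carries H3 and a second hydrogen. Along the chain, the ring nitrogen and the linking methylene stand between C3 and C7. C3-H3 breaks, and H3 moves to the carbonyl oxygen, where O8-H3 forms. C7-O8 drops to a single bond. C7-C3 forms, a new bond between the amide carbon and the ring carbon. At the saddle point the reacting atoms C3, H3, O8 and C7 form a ring of four atoms.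

The product `N[C@@:7]1([OH:8])CN2C[C@H:3]21` is bicyclic: the new bond closes a four-membered ring of C7, the linking methylene, the ring nitrogen and C3, and this ring shares the bond between the ring nitrogen and C3 with the aziridine. C7 now bears a hydroxyl group beside its amino group, and C3 has one hydrogen left.

The two barriers are taken from the minimum at the reactant end of the path; one level serves throughout, B3LYP-D3(BJ)/def2-SVP, for geometries and harmonic frequencies too; free energies are for an ideal gas at 1 atm, 298.15 K; in this class one molecule passes through the saddle point. To reach a free energy of activation the electronic barrier is corrected for zero-point energy, for thermal enthalpy and, through minus the temperature times its change, for entropy. This step has an electronic barrier of 80.9 kcal/mol; in free energy it stands at 79.3 kcal/mol: a correction of -1.6 kcal/mol. Over 96 counted steps of the class: a median correction of -2.3 kcal/mol, -3.3 kcal/mol to -1.1 kcal/mol for four in five; this step's correction lies inside that range. To estimate a further step of this class, take 2.3 kcal/mol off its electronic barrier and expect to be within 1.2 kcal/mol, as for at least four in five counted steps. Here: 80.9 kcal/mol less 2.3 kcal/mol leaves 78.6 kcal/mol, against 79.3 kcal/mol computed: 0.7 kcal/mol apart, inside the margin.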